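Let us put the step on the board: `C/[CH:8]=[CH:6]/[CH-:4][N+:5]#[C:7]c1ccccc1Cl>>C[C@@H:8]1[CH:6]=[CH:4][N:5]=[C:7]1c1ccccc1Cl`. One bond has to be made, C7-C8, and nothing is drawn as broken outright. C6-C8 drops to a single bond, C4-C6 rises to a double bond, and C7-N5, drawn triple on the left, stands double on the right. C8 carries the methyl group and C7 carries the chlorophenyl ring. On the left, C4 has the formal negative charge and N5 the formal positive one. The open chain has become a five-membered ring with one nitrogen in it, and the right-hand structure carries no formal charges. The step drawn here, read from left to right, is a 1,5-electrocyclisation of a C-vinyl nitrile ylide.

The saddle point between these two structures and the minima on both sides are optimised at B3LYP-D3(BJ)/def2-SVP. Every other level we look at is a single point on those geometries. What we want to know is simple to state. What does each move away from the geometry's own level do to the barrier? What barrier stands at each level? And how does the reaction energy read at each of them? For the convention, energies are given in electronic energy at B3LYP-D3(BJ)/def2-SVP in the gas phase and a barrier is counted from the reactant at its lowest located minimum, unless something else is named.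

We go through the levels by name, and the shifts come ahead of the barriers themselves. We begin with the level that carries the same functional name as the geometry's own: set against B3LYP-D3(BJ)/def2-SVP, B3LYP/6-31G(d)//B3LYP-D3(BJ)/def2-SVP moves the barrier, counted from the reactant at its lowest located minimum, by 0.1 kcal/mol: the two values count as about the same (this shift includes the effect of dropping the dispersion correction); both barriers are in electronic energy in the gas phase. Then we keep that basis set and change the functional: set against B3LYP-D3(BJ)/def2-SVP, M06-2X/6-31G(d)//B3LYP-D3(BJ)/def2-SVP moves the barrier, counted from the reactant at its lowest located minimum, by 0.6 kcal/mol: the two values count as about the same; both barriers are in electronic energy in the gas phase. Now we keep this functional and change the basis set: set against B3LYP-D3(BJ)/def2-SVP, M06-2X/def2-TZVP//B3LYP-D3(BJ)/def2-SVP moves the barrier, counted from the reactant at its lowest located minimum, by 0.1 kcal/mol: the two values count as about the same; both barriers are in electronic energy in the gas phase. Next comes another functional on that same basis set: set against B3LYP-D3(BJ)/def2-SVP, ωB97M-V/def2-TZVP//B3LYP-D3(BJ)/def2-SVP lowers the barrier, counted from the reactant at its lowest located minimum, by 3.5 kcal/mol; both barriers are in electronic energy in the gas phase. The round closes with one more functional, back on the basis set of the geometry's own level: set against B3LYP-D3(BJ)/def2-SVP, ωB97X-D/def2-SVP//B3LYP-D3(BJ)/def2-SVP moves the barrier, counted from the reactant at its lowest located minimum, by 0.5 kcal/mol: the two values count as about the same; both barriers are in electronic energy in the gas phase.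

With the shifts on the board, we write down the barriers themselves, starting from the geometry's own level and then in that same order. In the calculation, the barrier in electronic energy above the reactant at its lowest located minimum in the gas phase, always with the saddle point and the minima on both sides as optimised at B3LYP-D3(BJ)/def2-SVP, comes to 12.7 kcal/mol at B3LYP-D3(BJ)/def2-SVP, 12.8 kcal/mol at B3LYP/6-31G(d), 12.1 kcal/mol at M06-2X/6-31G(d), 12.6 kcal/mol at M06-2X/def2-TZVP, 9.2 kcal/mol at ωB97M-V/def2-TZVP and 12.2 kcal/mol at ωB97X-D/def2-SVP.

Now the reaction energies, taken in the same order of levels. We start from a -38.7 kcal/mol reaction energy between the reactant and the product, each at its lowest located minimum, in electronic energy at B3LYP-D3(BJ)/def2-SVP in the gas phase. Beside it we write a -38.3 kcal/mol reaction energy between the reactant and the product, each at its lowest located minimum, in electronic energy at B3LYP/6-31G(d)//B3LYP-D3(BJ)/def2-SVP in the gas phase. For the pair that share a functional, the board carries a -47.4 kcal/mol reaction energy between the reactant and the product, each at its lowest located minimum, in electronic energy at M06-2X/6-31G(d)//B3LYP-D3(BJ)/def2-SVP in the gas phase and a -44.3 kcal/mol reaction energy between the reactant and the product, each at its lowest located minimum, in electronic energy at M06-2X/def2-TZVP//B3LYP-D3(BJ)/def2-SVP in the gas phase. The remaining two entries are a -48.2 kcal/mol reaction energy between the reactant and the product, each at its lowest located minimum, in electronic energy at ωB97M-V/def2-TZVP//B3LYP-D3(BJ)/def2-SVP in the gas phase and a -46.8 kcal/mol reaction energy between the reactant and the product, each at its lowest located minimum, in electronic energy at ωB97X-D/def2-SVP//B3LYP-D3(BJ)/def2-SVP in the gas phase.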